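I start with the drawing: `Fc1cccc([C:11]2=[CH:5][CH2:3][CH:4]=[CH:8][CH2:1]2)c1>>Fc1cccc(-[c:11]2[cH:5][cH:3][cH:4][cH:8][cH:1]2)c1.[H][H]`. The ring has six atoms. C11 carries the one substituent, a phenyl ring with a fluorine meta to the link. C1 and C3 are the two ring methylene carbons. C1 sits directly next to C11, while C5 stands between C3 and C11. C8 and C4 form the other drawn double bond, between C1 and C3 on the far side of the ring. Each methylene carbon gives up one hydrogen: C1-H1 breaks, C3-H3 breaks, and H3-H1 forms. Two bonds break and one forms.

The step drawn here, read from left to right, is a loss of dihydrogen from a cyclohexa-1,4-diene to an arene.

I take the saddle point and the minima on both sides as optimised at B3LYP-D3(BJ)/def2-SVP. Every other level is a single point on those structures. So I have three questions. How high is the saddle point at the level that found it? What do the other two levels make of the same structures? How do the two sides stand against each other?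

I fix my convention now: unless something else is named, an energy here is an electronic energy at B3LYP-D3(BJ)/def2-SVP in the gas phase, and a barrier is counted from the reactant at its lowest located minimum.

I begin with the level that found the geometry. Here I get a barrier of 46.3 kcal/mol in electronic energy above the reactant at its lowest located minimum at B3LYP-D3(BJ)/def2-SVP in the gas phase.

Next I keep the structures and change to PBE0-D3(BJ)/def2-SVP. This single point brings a barrier of 46.4 kcal/mol in electronic energy above the reactant at its lowest located minimum at PBE0-D3(BJ)/def2-SVP//B3LYP-D3(BJ)/def2-SVP in the gas phase.

Then I take M06-2X/6-31G(d) on the same structures. The calculation now gives a barrier of 51.6 kcal/mol in electronic energy above the reactant at its lowest located minimum at M06-2X/6-31G(d)//B3LYP-D3(BJ)/def2-SVP in the gas phase.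

On to the two sides of the step, in the same sequence. I start with a reaction energy in electronic energy between the separate, relaxed molecules of the two sides at B3LYP-D3(BJ)/def2-SVP in the gas phase that comes to -1.6 kcal/mol. The next single point brings a reaction energy in electronic energy between the separate, relaxed molecules of the two sides at PBE0-D3(BJ)/def2-SVP//B3LYP-D3(BJ)/def2-SVP in the gas phase that comes to 3.0 kcal/mol. The last one brings a reaction energy in electronic energy between the separate, relaxed molecules of the two sides at M06-2X/6-31G(d)//B3LYP-D3(BJ)/def2-SVP in the gas phase that comes to 1.1 kcal/mol.

Now I go back to the barrier and ask how far each single point stands from the geometry's own level. I take them in the same sequence.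

Set against B3LYP-D3(BJ)/def2-SVP, PBE0-D3(BJ)/def2-SVP//B3LYP-D3(BJ)/def2-SVP moves the barrier, counted from the reactant at its lowest located minimum, by 0.1 kcal/mol, which counts as about the same, both in electronic energy in the gas phase.

That leaves the other single point.

Set against B3LYP-D3(BJ)/def2-SVP, M06-2X/6-31G(d)//B3LYP-D3(BJ)/def2-SVP raises the barrier, counted from the reactant at its lowest located minimum, by 5.3 kcal/mol, both in electronic energy in the gas phase.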